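`CCO[C:9]1=[CH:6][CH:3]=[CH:8][C:4](C)(C)[S:1]1>>CCO[C:9](/[CH:6]=[CH:3]\[CH:8]=[C:4](C)C)=[S:1]`

`C[C:4]1(C)[CH:8]=[CH:3][CH:6]=[C:9](c2cccc(Cl)c2)[S:1]1>>C[C:4](C)=[CH:8]/[CH:3]=[CH:6]\[C:9](c1cccc(Cl)c1)=[S:1]`

Taken from left to right as drawn, each of the two reactions is a six-electron ring opening of a 2H-thiopyran, in which the bond from sulfur to the saturated ring carbon breaks, to an open-chain thiocarbonyl compound with a cis middle double bond.

The single change between the two reactions is the group on C9: an ethoxy group, attached through its oxygen, in the ethoxy member, and a 3-chlorophenyl group, attached through a ring carbon, in the 3-chlorophenyl member. The left-hand side of each reaction is a six-membered ring holding one sulfur atom. Its ring atoms, in sequence, are S1, C9, C6, C3, C8 and C4; the ring double bonds are C6-C9 and C8-C3, and C4 is the saturated carbon, bearing two methyl groups. The right-hand side of each reaction is an open chain of the same atoms, with S1 at one end and C4 at the other. In both members S1-C4 breaks, and the ring is gone. S1-C9 rises to a double bond, C3-C6 rises to a double bond, and C4-C8 rises to a double bond. C6-C9 drops to a single bond, and C8-C3 drops to a single bond. The changed group therefore stands directly on an atom whose bonds change. On the left-hand side that atom, C9, is a ring carbon next to S1, one end of the bond that breaks. On the right-hand side C9 is the thiocarbonyl carbon at the end of the chain.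

Reaction energies are ranked with their signs, the more negative being the lower, and not ranked at 1.0 kcal/mol or less apart; the reaction energies compared are electronic ones, for the gas phase; the same structures, those optimised at B3LYP-D3(BJ)/def2-SVP, are used at both levels; a reaction energy is, for both members, the difference between the reactant and the product, each at its lowest located minimum, left-hand side subtracted from right-hand side.

At B3LYP-D3(BJ)/def2-SVP the reaction energy of the ethoxy member is -1.3 kcal/mol and that of the 3-chlorophenyl member 12.1 kcal/mol; the difference comes to 13.4 kcal/mol, and the lower value belongs to the ethoxy member.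

The ethoxy member's reaction energy at B3LYP-D3(BJ)/def2-TZVP amounts to -0.9 kcal/mol, the 3-chlorophenyl member's to 11.4 kcal/mol: a difference of 12.3 kcal/mol, and the ethoxy member lies lower.

Subtracting the ethoxy member's reaction energy from the 3-chlorophenyl member's gives the energy of a formal exchange: the 3-chlorophenyl member's reaction forwards, the ethoxy member's backwards.

As the level changes, the ethoxy member's reaction energy shifts by +0.4 kcal/mol, the 3-chlorophenyl member's by -0.7 kcal/mol; with its sign, the difference is +13.4 kcal/mol before and +12.3 kcal/mol after the change, 1.1 kcal/mol apart.

For 263 counted pairs from 242 reactions of the class, a pair's difference changes by a median of 0.4 kcal/mol, against 0.6 kcal/mol for a reaction energy alone, both as sizes; in eight pairs out of ten the change is 0.7 kcal/mol or less; 222 pairs can be ranked at B3LYP-D3(BJ)/def2-SVP, and at B3LYP-D3(BJ)/def2-TZVP the ranking is unchanged in 216, reversed in none and lost, as too close, in 6; this pair is one of the pairs counted for the class.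

If a further pair from the class is to be judged, carry the difference at B3LYP-D3(BJ)/def2-SVP over unchanged; eight times out of ten the difference at B3LYP-D3(BJ)/def2-TZVP lies within 0.7 kcal/mol of that; the ranking is kept in 216 of 222 ranked pairs; a difference changes by 0.4 kcal/mol in the median, a reaction energy on its own shifts by 0.6 kcal/mol: more, though not twice as much; agreement between the two settings is counted; the accuracy of either level is a separate matter.

Carried over unchanged, this pair's difference would be off by 1.1 kcal/mol, outside the 0.7 kcal/mol allowed; the ethoxy member stays the lower member, at B3LYP-D3(BJ)/def2-SVP and at B3LYP-D3(BJ)/def2-TZVP.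

How often such an estimate holds was counted on some computed cases of the class; for further cases it may hold less often.

The reaction energies are better taken from ωB97M-V/def2-TZVP, which on the same geometries gives +5.5 kcal/mol for the ethoxy member and +17.7 kcal/mol for the 3-chlorophenyl member. In electronic energy the step for the ethoxy member is therefore uphill, not downhill.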